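Take the bonds, and read them off the drawing: `Clc1ccc([N+:3]([BH3-:6])=[CH2:5])cc1>>Clc1ccc([N:3]([BH2:6])[CH3:5])cc1`. H6 leaves B6 and ends on C5. So H6-C5 forms and B6-H6 breaks. C5-N3, drawn double at the left and single at the right, drops to a single bond. The left side carries formal charges, a plus on N3 and a minus on B6, and the right side shows both atoms neutral. The chlorine stands para to N3 on the ring, and it carries no label.

The step drawn here, read from left to right, is a hydride shift from boron to carbon in the Lewis adduct of a borane and an imine. The step starts from the Lewis adduct of the borane and the imine, and the B-N bond stays; the saddle point and the path are computed here for that adduct alone, in the gas phase.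

Two things stay open. How high is the saddle point above the start? And when you say "the barrier", which number do you mean? We have one saddle point and several correct numbers for it, and today we walk through them.

We need one setting to begin with. The setting, unless another is named: electronic energy, ωB97M-V/def2-TZVP//B3LYP-D3(BJ)/def2-SVP, the gas phase, with a barrier measured from the reactant at its lowest located minimum. The calculation puts this saddle point at a barrier of 26.6 kcal/mol above the reactant at its lowest located minimum, in electronic energy at ωB97M-V/def2-TZVP//B3LYP-D3(BJ)/def2-SVP in the gas phase.

Now go through the kinds of energy, beginning from that bare electronic energy. What happens when you bring in zero-point energy? You arrive at a barrier of 25.1 kcal/mol above the reactant at its lowest located minimum, in electronic energy with zero-point energy at ωB97M-V/def2-TZVP//B3LYP-D3(BJ)/def2-SVP in the gas phase. Take the next kind, enthalpy, and the step shows a barrier of 24.9 kcal/mol above the reactant at its lowest located minimum, in enthalpy at ωB97M-V/def2-TZVP//B3LYP-D3(BJ)/def2-SVP in the gas phase. And free energy? Here you have a barrier of 25.4 kcal/mol above the reactant at its lowest located minimum, in free energy (harmonic, 1 atm) at ωB97M-V/def2-TZVP//B3LYP-D3(BJ)/def2-SVP in the gas phase. Change the treatment of the low modes, and you read a barrier of 25.2 kcal/mol above the reactant at its lowest located minimum, in free energy (low modes after Grimme, 1 atm) at ωB97M-V/def2-TZVP//B3LYP-D3(BJ)/def2-SVP in the gas phase.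

What is left? The standard state tells you the concentration at which each dissolved species is counted. Switch it, and the harmonic free energy stands at a barrier of 25.4 kcal/mol above the reactant at its lowest located minimum, in free energy (harmonic, 1 M) at ωB97M-V/def2-TZVP//B3LYP-D3(BJ)/def2-SVP in the gas phase. The free energy with the low modes after Grimme stands at a barrier of 25.2 kcal/mol above the reactant at its lowest located minimum, in free energy (low modes after Grimme, 1 M) at ωB97M-V/def2-TZVP//B3LYP-D3(BJ)/def2-SVP in the gas phase.

Now the zero of the count. So far every barrier has been counted from the reactant at its lowest located minimum. What about the minimum at the reactant end of the path? It is a starting point of its own, and from there the step has a barrier of 26.6 kcal/mol above the minimum at the reactant end of the path, in electronic energy at ωB97M-V/def2-TZVP//B3LYP-D3(BJ)/def2-SVP in the gas phase.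

Where does the step lead? The path shows a -32.2 kcal/mol reaction energy between the minima at the two ends of the path, in electronic energy at B3LYP-D3(BJ)/def2-SVP in the gas phase. The step has a -32.6 kcal/mol reaction energy between the minima at the two ends of the path, in electronic energy at ωB97M-V/def2-TZVP//B3LYP-D3(BJ)/def2-SVP in the gas phase.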